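The bonds to be made and broken stand in the step as drawn, `C[C:9](=O)[NH2:3].C/[N:2]=[CH:4]\N>>C[N:2]([C@@H:4](N)[C:9](C)=O)[NH2:3]`: C4-C9 and N2-N3 form, C9-N3 breaks, and C4-N2 drops to a single bond. Read from the structures, the amide gives up its nitrogen N3 to N2 of the partner, and its carbonyl carbon C9 moves over to C4. C9 keeps its methyl group and its oxygen, C4 keeps its amino group and its hydrogen, and N2 keeps its methyl group. At the saddle point the reacting atoms C4, N2, N3 and C9 form a ring of four atoms.

That saddle point and the minima on both sides were optimised at B3LYP-D3(BJ)/def2-SVP in gas phase; every other level named below is a single point on those geometries. Two questions are open. How high does this saddle point stand above the separated molecules, and how far does that number differ from level to level?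

What follows is electronic energy at B3LYP-D3(BJ)/def2-SVP in the gas phase wherever nothing else is named, with each barrier counted from the separated molecules. The calculation gives the step a barrier of 78.5 kcal/mol in electronic energy above the separated molecules at B3LYP-D3(BJ)/def2-SVP in the gas phase. The single points come next, one level after another. The first of them brings a barrier of 84.9 kcal/mol in electronic energy above the separated molecules at B3LYP/def2-SVP//B3LYP-D3(BJ)/def2-SVP in the gas phase. The second returns a barrier of 86.7 kcal/mol in electronic energy above the separated molecules at M06-2X/def2-TZVP//B3LYP-D3(BJ)/def2-SVP in the gas phase. The third yields a barrier of 84.7 kcal/mol in electronic energy above the separated molecules at ωB97M-V/def2-TZVP//B3LYP-D3(BJ)/def2-SVP in the gas phase.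

How large is each shift away from the level at which the geometry was found? Taking the levels in the same order, going from B3LYP-D3(BJ)/def2-SVP to B3LYP/def2-SVP//B3LYP-D3(BJ)/def2-SVP, in electronic energy in the gas phase, raises the barrier, counted from the separated molecules, by 6.3 kcal/mol. For the second single point, going from B3LYP-D3(BJ)/def2-SVP to M06-2X/def2-TZVP//B3LYP-D3(BJ)/def2-SVP, in electronic energy in the gas phase, raises the barrier, counted from the separated molecules, by 8.2 kcal/mol. Finally, going from B3LYP-D3(BJ)/def2-SVP to ωB97M-V/def2-TZVP//B3LYP-D3(BJ)/def2-SVP, in electronic energy in the gas phase, raises the barrier, counted from the separated molecules, by 6.1 kcal/mol.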